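`c1(c(C(=O)N(c2c(S(=O)(N)=O)cc(c([c:8]2)C(F)(F)F)S(=O)(=O)N)C[CH:5]=[CH2:4])cc2ccccc2o1)=O`

C5-C8 and C4-C5 are the two bonds to watch in `c1(c(C(=O)N(c2c(S(=O)(N)=O)cc(c([c:8]2)C(F)(F)F)S(=O)(=O)N)C[CH:5]=[CH2:4])cc2ccccc2o1)=O>>O=S(c1c2N(C(=O)c3c(=O)oc4c(c3)cccc4)C[C@H:5]([CH2:4])[c:8]2c(C(F)(F)F)c(c1)S(=O)(=O)N)(N)=O`. C5-C8 forms, C4-C5 becomes a single bond, and no bond breaks as drawn. What happens here is a closure of a five-membered ring by an aryl radical at an allyl group.

Now the groups around those atoms. In the reactant, C8 is the ring carbon with the open valence. One neighbour of C8 carries the trifluoromethyl group, and the other carries the nitrogen. That nitrogen holds the allyl group through its methylene carbon, and it also holds a carbonyl group joined to a coumarin ring. The same benzene ring bears two sulfonamide groups. C5 is the inner carbon of the allyl double bond, and C4 is its terminal carbon. In the product, C5 is a ring carbon and a stereocentre, and C4 is a methylene end attached to the new ring, with the unpaired electron on it.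

Two practical questions come straight from this drawing. How far apart are C5 and C8 at the saddle, and how much has the C4-C5 double bond changed there?

The transition state has a C5-C8 separation of 2.38 Å at the saddle point, and the new bond in the product shows C5-C8 at 1.53 Å in the path's last minimum. The alkene bond shows a C4-C5 distance of 1.33 Å at the path's start, a C4-C5 distance of 1.34 Å at the transition state and a C4-C5 distance of 1.49 Å at the path's product end.

Now the cost. How high is the climb to that saddle point, and where does the step finish? For these energies, the measure is gas-phase electronic energy, from the path's first minimum. Energies and geometries stem from OrbMol v2, which is a neural network potential. The ring closure has a barrier of 2.4 kcal/mol. For the whole step, the computation returns a reaction energy that comes to -32.9 kcal/mol from start to end of the path. The path was followed from one initial conformer. The potential mimics ωB97M-V with def2-TZVPD.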